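The forecaster thought at once of a transfer of hydrogen coupled to a new carbon-carbon bond, all inside one ring. I follow that thought, then I test it item by item.

I read the structures myself before going on. The whole change is `[NH:2]=[CH2:5].C/[C:6](N)=[CH:1]/[CH3:7]>>C[C:6](N)([CH2:5][NH2:2])[CH:1]=[CH2:7]`. To fix the names, partner A is `[CH3:7]/[CH:1]=[C:6](/C)N`, which bears C1, C6, C7 and H7, and partner B is `[CH2:5]=[NH:2]`, which bears N2 and C5. C6 carries a methyl group and an amino group. C6-C5 forms. H7-N2 forms. C7-H7 breaks. In the drawing, C6-C1 drops to a single bond and C7-C1 rises to a double bond. C5-N2 drops to a single bond. The reacting atoms make a ring of six atoms at the transition state. The product is `[CH2:7]=[CH:1][C:6](C)(N)[CH2:5][NH2:2]`, where C6 has four heavy neighbours.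

Now the forecaster's reasoning. The forecaster reasoned that both partners carry few substituents, so that little should stand in the way of their approach. The forecaster thought the amino group on C6 would push electron density into the double bond. It reasoned that this group would also steady the positive character that should spread over C6, C1 and C7 as the hydrogen leaves like a proton, but that premise is mistaken, since a departing proton leaves negative character behind. The forecaster judged the imine nitrogen to be a good acceptor for that hydrogen, so the transfer should be comfortable. The forecaster argued that bond making at C6 should cost something, since that carbon would become quaternary and the amino-bearing carbon would give up its conjugation. The forecaster concluded that the barrier should still lie clearly below that of a plain hydrocarbon case. For the geometry, the forecaster expected the hydrogen to sit about evenly between C7 and N2. The new carbon-carbon bond was expected to be still long. The forecaster inferred that such a transition state would lie midway between the two ends, that is, central.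

I leave the reasoning there and go to the optimised geometry. I take the hydrogen, seen from its old carbon. At the start I find a C7-H7 distance of 1.10 Å at the reactant end of the path. The saddle point has a C7-H7 distance of 1.52 Å at the transition state. On this stretch, the forecast of 1.32 Å for C7-H7 was 0.20 Å too short.

Now the same hydrogen seen from nitrogen. The calculation places an H7-N2 distance of 1.21 Å, and the finished bond shows an H7-N2 distance of 1.02 Å at the product end of the path. The blind forecast of 1.33 Å for H7-N2 at the transition state was 0.12 Å too long, which counts as a hit.

The carbon-carbon contact comes next. I find a C6-C5 distance of 2.36 Å, against a C6-C5 distance of 1.56 Å at the product end of the path.

Lengths are one measure. Bond orders are another, and I need a convention for them: the bond orders are of Wiberg's kind, in the IAO basis and the charges are IAO charges, at B3LYP-D3(BJ)/def2-SVP. Bond by bond, C7-H7 has made 65% of its change in bond order at the transition state, and H7-N2 has made 61% of its change in bond order. For the remaining bond, C6-C5 has made 31% of its change in bond order. I also want one figure for the whole: on average the three forming and breaking bonds stand at 52% of their change in bond order. Where does that put the saddle point on the path? The blind forecast that the transition state would be central holds: the transition state is central.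

Now the energies. I settle the convention: unless something else is named, an energy here is an electronic energy at M06-2X/def2-TZVP on geometries from B3LYP-D3(BJ)/def2-SVP in the gas phase, and a barrier is counted from the complex of the two partners. What do the two partners pay to reach this geometry? In the computed split, the 42.6 kcal/mol of electronic energy to distort partner A, the 7.0 kcal/mol of electronic energy to distort partner B and the electronic interaction energy of -24.2 kcal/mol between them add up to the barrier of 25.4 kcal/mol in electronic energy above the separated molecules at B3LYP-D3(BJ)/def2-SVP in the gas phase. I turn to the climb that was forecast. Here the optimised structures give a barrier in electronic energy above the complex of the two partners at M06-2X/def2-TZVP//B3LYP-D3(BJ)/def2-SVP in the gas phase that comes to 38.6 kcal/mol. Against this height, the blind forecast of 24.0 kcal/mol for the barrier in electronic energy above the complex of the two partners at M06-2X/def2-TZVP//B3LYP-D3(BJ)/def2-SVP in the gas phase was 14.6 kcal/mol too low.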